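`O=[C:8]1[CH2:9][C@:4](c2ccc(Br)cc2)(C(F)(F)F)[O:5]1`

Start with what hangs on the four-membered ring. The reactant is a lactone with a ring of four atoms. C4 carries a bromine-bearing aryl ring, a trifluoromethyl group and the ring oxygen O5. Next to it sits C9, a plain methylene. C9 is bonded to the carbonyl carbon C8, and O5 links C8 back to C4.

Drawn out, the step is `O=[C:8]1[CH2:9][C@:4](c2ccc(Br)cc2)(C(F)(F)F)[O:5]1>>O=[C:8]=[O:5].FC(F)(F)[C:4](c1ccc(Br)cc1)=[CH2:9]`.

The step drawn here, read from left to right, is a loss of carbon dioxide from a beta-lactone ([2+2] cycloreversion to an alkene).

As drawn, C4-O5 and C9-C8 break, C9-C4 rises to a double bond in the alkene, and O5-C8 rises to a double bond in carbon dioxide.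

From these structures, the forecaster reasoned that stretching C4-O5 would put positive character on C4, and that the aryl ring could spread it out. It reasoned that O5 would carry the negative character with help from the carbonyl at C8. The forecaster expected C4-O5 to change before C9-C8, since that plain bond would have no comparable polarization to help it. The forecaster pictured two stages through one transition state, and that transition state was expected to be central. The forecaster argued that the trifluoromethyl group would make a cationic C4 more costly, and that the gas phase would offer a polarized transition state no help. Forming carbon dioxide should still keep the barrier below the cost of two ordinary bond cleavages.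

Now for the path itself. Barriers are counted from the minimum at the reactant end of the path; unless something else is named they are given in electronic energy, in the gas phase, at B3LYP-D3(BJ)/def2-SVP. The bond orders are of Wiberg's kind, in the IAO basis.

On the ring bonds C9-C8 and C4-O5, 3% into the stretch of the path in which the bonds change, the electronic energy at B3LYP-D3(BJ)/def2-SVP in the gas phase stands at 10.5 kcal/mol above the minimum at the reactant end of the path; C9-C8 is 1.52 Å long (bond order 0.94), C4-O5 is 1.64 Å long (0.80).

Where does the transition state lie? The transition state comes at 58% of the stretch of the path in which the bonds change. The blind forecast that the transition state would be central holds: judged by how far the bond changes have come, the transition state is central.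

The climb to that saddle point comes out as a 38.0 kcal/mol barrier in electronic energy above the minimum at the reactant end of the path at B3LYP-D3(BJ)/def2-SVP in the gas phase. Right beside it stands a 45.5 kcal/mol barrier in electronic energy above the minimum at the reactant end of the path at ωB97M-V/def2-TZVP//B3LYP-D3(BJ)/def2-SVP in the gas phase. On the height of the climb, the blind forecast of 36.0 kcal/mol for the barrier in electronic energy above the minimum at the reactant end of the path at B3LYP-D3(BJ)/def2-SVP in the gas phase was 2.0 kcal/mol too low, which counts as a hit.

Do C4-O5 and C9-C8 change at the same time, or one after the other? The blind forecast that C4-O5 would change before C9-C8 along the path holds: along the path C4-O5 changes before C9-C8. C4-O5 is half changed at 40% of the stretch of the path in which the bonds change, and C9-C8 is half changed at 63% of that stretch.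

As for the overall shape of the path, the blind forecast that the path would run in two stages does not hold: the path runs in one stage.

Looking again at C9-C8 and C4-O5, 77% into the stretch of the path in which the bonds change, the electronic energy at B3LYP-D3(BJ)/def2-SVP in the gas phase stands at 28.4 kcal/mol above the minimum at the reactant end of the path; C9-C8 is 1.98 Å long (bond order 0.25), C4-O5 is 2.28 Å long (0.03).

At 77% of that stretch the path is not yet at its end: the energy there lies 43.9 kcal/mol above the minimum at the product end of the path. The step has a reaction energy of -15.5 kcal/mol in electronic energy between the minima at the two ends of the path at B3LYP-D3(BJ)/def2-SVP in the gas phase.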